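Let us put on the board the one thing the forecaster had: `c1ccc([N+:1](=[CH2:5])[O-:6])cc1.Fc1ccccc1[C:8]#[CH:7]>>Fc1ccccc1[C:8]1=[CH:7][CH2:5][N:1](c2ccccc2)[O:6]1`. The forecaster reasoned straight away that two molecules combining into one would pay an entropic penalty on top of the electronic barrier. The step drawn here, read from left to right, is a 1,3-dipolar cycloaddition of a nitrone to an alkyne. Partner A is `[CH2:5]=[N+:1]([O-:6])c1ccccc1`, which bears N1, C5 and O6, and partner B is `[CH:7]#[C:8]c1ccccc1F`, which bears C7 and C8.

Let us read the drawing slowly. C5 joins C7 and O6 joins C8, so two bonds form and a five-membered ring closes through N1. C5-N1 drops to a single bond, and the triple bond C7-C8 becomes the ring double bond. The phenyl ring stays on N1, and the fluorine stays in its ortho position on the aryl ring at C8.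

Now the rest of the forecaster's thinking, as it stood before any calculation. The forecaster judged the nitrone a reactive dipole and the alkyne a less reactive partner. Those two judgements and the entropic penalty would fix its estimate of the barrier. The forecaster reasoned that C5-C7 would be the more advanced of the two forming bonds, since it mistook the carbon end of the dipole for the better nucleophile, which in a nitrone is the oxygen end. It thought the aryl group would delay closure at C8. Both forming bonds were expected to remain long. The forecaster reasoned that a strongly exothermic step would have its transition state early on the path.

That is all the structures can offer us, so we turn to the calculation and stand at the saddle point, which has a single imaginary frequency of 366i cm-1. The path has a single stage. Looking at the motion in that mode, we note that C5-C7 makes up 82% of the stretching of the two forming bonds in the imaginary mode, and O6-C8 makes up 18% of the stretching of the two forming bonds in the imaginary mode.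

Let us take the two contacts one at a time, beginning with the carbon-carbon one. The optimised structure has C5-C7 measuring 2.13 Å at the transition state. The forecast of 2.18 Å for C5-C7 was 0.05 Å too long, which counts as a hit. For scale, the finished ring has C5-C7 measuring 1.50 Å at the product end of the path.

The oxygen-carbon contact comes next, with O6-C8 measuring 2.39 Å at the transition state. The forecast of 2.32 Å for O6-C8 was 0.07 Å too short, which counts as a hit. In the finished ring we find O6-C8 measuring 1.37 Å at the product end of the path.

How high does the saddle point stand? We fix the convention now: unless something else is named, an energy here is a free energy (harmonic, 1 M) at ωB97M-V/def2-TZVP on geometries from B3LYP-D3(BJ)/def2-SVP in the gas phase and a barrier is counted from the separated molecules. The frontier orbitals give us a place to begin. Partner A brings the HOMO of partner A at -6.2 eV at B3LYP-D3(BJ)/def2-SVP, and partner B brings the LUMO of partner B at -1.3 eV at B3LYP-D3(BJ)/def2-SVP. Between those two lies a gap of 4.9 eV from the HOMO of partner A to the LUMO of partner B at B3LYP-D3(BJ)/def2-SVP. The opposite pairing has a gap of 5.1 eV from the HOMO of partner B to the LUMO of partner A at B3LYP-D3(BJ)/def2-SVP.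

Now we split the climb into its parts on the board: the 8.0 kcal/mol of electronic energy to distort partner A, the 7.5 kcal/mol of electronic energy to distort partner B and the electronic interaction energy of -12.9 kcal/mol between them add up to the barrier of 2.6 kcal/mol in electronic energy above the separated molecules at B3LYP-D3(BJ)/def2-SVP in the gas phase. For the step as a whole, the calculation arrives at a barrier that comes to 20.6 kcal/mol in free energy (harmonic, 1 M) above the separated molecules at ωB97M-V/def2-TZVP//B3LYP-D3(BJ)/def2-SVP in the gas phase. The blind forecast of 26.0 kcal/mol for the barrier in free energy (harmonic, 1 M) above the separated molecules at ωB97M-V/def2-TZVP//B3LYP-D3(BJ)/def2-SVP in the gas phase was 5.4 kcal/mol too high.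

Beyond the saddle point comes a reaction energy of -40.3 kcal/mol in free energy (harmonic, 1 M) between the separate, relaxed molecules of the two sides at ωB97M-V/def2-TZVP//B3LYP-D3(BJ)/def2-SVP in the gas phase.

One question remains on the board: where on the path does the saddle point stand? To ask how far the forming bonds have come we need a scale: the bond orders are of Wiberg's kind, in the IAO basis and the charges are IAO charges, at B3LYP-D3(BJ)/def2-SVP. Which way does charge travel between the partners by this point? Partner A has given up 0.03 e of charge at the transition state, and partner B has taken up 0.03 e of charge at the transition state. Turning to the bonds themselves, the bond order of C5-C7 at the transition state, 0.37, is larger than that of O6-C8, 0.19. On the path from one end to the other, C5-C7 stands at 36% of its change in bond order at the transition state, and O6-C8 stands at 18% of its change in bond order. On average the two forming bonds stand at 27% of their change in bond order. The blind forecast that the transition state would be early holds: the transition state is early.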